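What do the two paths have in common? They start from the same two structures, `CC[c:9]1o[cH:7][cH:8][cH:6]1` and `N#C/[CH:2]=[CH:4]\C#N`, and the same atoms react on each of them, as `CC[c:9]1o[cH:7][cH:8][cH:6]1.N#C/[CH:2]=[CH:4]\C#N>>CC[C@:9]12O[C@H:7]([CH:8]=[CH:6]1)[C@@H:4](C#N)[C@H:2]2C#N` sets out. In `CC[c:9]1[cH:6][cH:8][cH:7]o1` a ring of five atoms holds one oxygen and four carbons. C9 carries the ethyl group and is bonded to the oxygen, C7 is the other carbon bonded to that oxygen, and C6 and C8 complete the ring. In `N#C/[CH:2]=[CH:4]\C#N` a double bond joins C2 and C4, and each of these carbons carries one cyano group.

Which bonds have to change? Two bonds form, C9-C2 and C7-C4, and the oxygen stays bonded to C9 and to C7 as a bridge. As drawn, C2-C4 drops to a single bond. C9-C6 drops to a single bond as well, and so does C8-C7, while C6-C8 rises to a double bond. That list serves both paths, and the fork has to be sought elsewhere than in the bonds.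

The paths go by two names. The exo path ends in `CC[C@@:9]12[CH:6]=[CH:8][C@@H:7](O1)[C@@H:4](C#N)[C@H:2]2C#N` and the endo path in `CC[C@:9]12[CH:6]=[CH:8][C@H:7](O1)[C@@H:4](C#N)[C@H:2]2C#N`. These products are joined up alike and differ in the configuration written at C9 and at C7. On each path the reacting atoms form a ring of six atoms at the transition state.

A careful reader stops here, for the drawings answer very little. They give no barrier, and they give no measure of how the two transition states compare. Before any comparison can be trusted, the measure itself has to be fixed: the charges are IAO charges and the bond orders are of Wiberg's kind, in the IAO basis, at B3LYP-D3(BJ)/def2-SVP.

Where does each transition state stand between its start and its product? In the calculation, the transition state is central in both paths. How evenly do the two new bonds come on at the endo transition state? Here C7-C4 and C9-C2 are about equally far along at the endo transition state. Could the paths still part in bond progress or in the charges on the reacting carbons? Set side by side, the two paths are about the same in the share of its change in bond order that C9-C2 has made, the share of its change in bond order that C7-C4 has made, the charge on C9, the charge on C7, the charge on C2 and the charge on C4, all at the transition state.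

The energies remain to be examined, and a number means nothing until its convention stands, so that comes now: the level is ωB97M-V/def2-TZVP//B3LYP-D3(BJ)/def2-SVP in the gas phase and the energies are given in electronic energy, unless something else is named; a barrier is counted from the separated molecules.

How high is each barrier, and what separates the two? The computed answer is that going from the exo path to the endo path lowers the barrier in electronic energy above the separated molecules at ωB97M-V/def2-TZVP//B3LYP-D3(BJ)/def2-SVP in the gas phase by 1.8 kcal/mol, from 14.1 kcal/mol to 12.3 kcal/mol. What verdict goes with that gap? From these barriers, the endo path is favoured over the exo path, of the paths computed.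

A sceptic then wants to look at the far end of each path as well. Do the two products also stand apart from the common starting structures? The computed values say that the reaction energy in electronic energy between the separate, relaxed molecules of the two sides at ωB97M-V/def2-TZVP//B3LYP-D3(BJ)/def2-SVP in the gas phase on the exo path, -14.7 kcal/mol, is higher than that on the endo path, -17.0 kcal/mol.

One check remains, and it concerns the method that produced the geometries. How does the pair of barriers look when taken there? For that method, the barrier in electronic energy above the separated molecules at B3LYP-D3(BJ)/def2-SVP in the gas phase on the exo path, 12.5 kcal/mol, is higher than that on the endo path, 10.8 kcal/mol.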